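The cyclobutanone `CC[C:5]1(CC)[CH2:6][C:1](=O)[CH2:7]1` carries two ethyl groups on C5. C5 is the ring carbon opposite the carbonyl carbon C1. C6 and C7 are methylene carbons, and each of them stands between C5 and C1. The ring has four atoms. The oxygen sits on C1 as the carbonyl oxygen. The step as drawn is `CC[C:5]1(CC)[CH2:6][C:1](=O)[CH2:7]1>>CC[C:5](CC)=[CH2:7].O=[C:1]=[CH2:6]`.

As drawn, from left to right, this step is a [2+2] cycloreversion of a cyclobutanone to a ketene and an alkene.

C6-C5 breaks and C7-C1 breaks. C6-C5 joins a methylene carbon to the carbon with the two ethyl groups; C7-C1 joins a methylene carbon to the carbonyl carbon. C1-C6 rises to a double bond, and C5-C7 rises to a double bond. C1 and C6 leave as the ketene `O=[C:1]=[CH2:6]`, and C5 and C7 leave as the alkene `CC[C:5](CC)=[CH2:7]`, with both ethyl groups still on C5. The drawing names the bonds that change; the height of the climb and the sequence of events have to come from the calculation.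

The bond orders are of Wiberg's kind, in the IAO basis. Throughout, barriers are counted from the minimum at the reactant end of the path; unless something else is named they are given in electronic energy, in the gas phase, at B3LYP-D3(BJ)/def2-SVP.

Do the two breaking bonds change together, or one after the other? Along the path C6-C5 changes before C7-C1. At which places on the path does each of them pass the middle of its change? C6-C5 reaches half of its change at 40% of the stretch of the path in which the bonds change, and C7-C1 reaches half of its change at 69% of that stretch.

For C6-C5 and C7-C1 on the climb, at 50% of the stretch of the path in which the bonds change the electronic energy at B3LYP-D3(BJ)/def2-SVP in the gas phase is 43.3 kcal/mol above the minimum at the reactant end of the path, with C6-C5 at 2.55 Å (bond order 0.37), C7-C1 at 1.62 Å (0.79).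

How high is the top of the climb? The calculation gives a barrier of 43.6 kcal/mol above the minimum at the reactant end of the path, in electronic energy at B3LYP-D3(BJ)/def2-SVP in the gas phase. Beside it stands a barrier of 49.9 kcal/mol above the minimum at the reactant end of the path, in electronic energy at ωB97M-V/def2-TZVP//B3LYP-D3(BJ)/def2-SVP in the gas phase.

Where does the transition state lie on the way? 58% of the stretch of the path in which the bonds change lies before the transition state. How far have the two breaking bonds changed there? At the transition state the two breaking bonds stand, on average, at 50% of their change in bond order; under 40% counts as early and over 60% as late, so it is central; the per cent of the stretch measures something else, the place on the way. Which of the two has gone further at that point? At the transition state, C6-C5 is further along than C7-C1. As for the whole profile, the path runs in two stages through a single transition state, with no minimum between them.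

Beyond the transition state, C7-C1 is the bond to look at, with C6-C5 beside it. At 76% of the stretch of the path in which the bonds change the electronic energy at B3LYP-D3(BJ)/def2-SVP in the gas phase is 40.6 kcal/mol above the minimum at the reactant end of the path, with C6-C5 at 2.81 Å (bond order 0.08), C7-C1 at 1.98 Å (0.35). The point at 76% of that stretch is not the path's end: its energy stands 19.0 kcal/mol above the minimum at the product end of the path. The step comes out with a 21.6 kcal/mol reaction energy between the minima at the two ends of the path, in electronic energy at B3LYP-D3(BJ)/def2-SVP in the gas phase.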